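`C=C/[CH:4]=[N+:7](/C)[O-:1].C[C:6]#[C:3]c1ccccn1`

As drawn, C4 of `C=C/[CH:4]=[N+:7](/C)[O-:1]` carries a hydrogen and a vinyl group and is double-bonded to N7, which bears a methyl group and O1. N7 carries the positive formal charge. O1 carries the negative one and has no substituent beyond N7. The partner, `C[C:6]#[C:3]c1ccccn1`, is an internal alkyne: its triple bond joins C6, which bears a methyl group, to C3, which bears a pyridyl ring attached through the carbon next to the ring nitrogen.

The unit C4, N7, O1 must bond through both of its ends to the two alkyne carbons, and those two carbons differ, so two pairings exist. Path 1 is `C=C/[CH:4]=[N+:7](/C)[O-:1].C[C:6]#[C:3]c1ccccn1>>C=C[C@H:4]1[N:7](C)[O:1][C:3](c2ccccn2)=[C:6]1C`. Here C4-C6 forms and O1-C3 forms; the pyridyl ring ends up on the ring carbon bonded to O1, and the methyl group on the ring carbon bonded to C4. Path 2 is `C=C/[CH:4]=[N+:7](/C)[O-:1].C[C:6]#[C:3]c1ccccn1>>C=C[C@H:4]1[N:7](C)[O:1][C:6](C)=[C:3]1c1ccccn1`. Here C4-C3 forms and O1-C6 forms, and the two groups change places: the pyridyl ring stands on the ring carbon bonded to C4, and the methyl group on the ring carbon bonded to O1. On both paths C4-N7 drops to a single bond. Each product is a five-membered ring of O1, N7, C4, C3 and C6, with a double bond between C3 and C6.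

The forecaster reasoned that C4 had less room than the bare oxygen. The forecaster thought that path 2 would press the pyridyl ring against the vinyl group and the methyl group on N7. The forecaster argued that path 1 would place the pyridyl ring beside O1, where there should be room. The forecaster also argued that O1 should attack C3 because the pyridyl ring could stabilise the polarization at that carbon, but this reasoning is probably mistaken: the electron-poor ring tends to make the far alkyne carbon, C6, the electrophilic one. The forecaster expected that path 1 would have the lower barrier and that a gap of definite size would separate the two paths.

The setting, unless another is named: electronic energy, ωB97M-V/def2-TZVP//B3LYP-D3(BJ)/def2-SVP, the gas phase, with a barrier measured from the separated molecules. Now the ordering of the two barriers. The blind forecast that path 1 would have the lower barrier does not hold: the barrier in electronic energy above the separated molecules at ωB97M-V/def2-TZVP//B3LYP-D3(BJ)/def2-SVP in the gas phase on path 2, 11.1 kcal/mol, is lower than that on path 1, 14.9 kcal/mol. The blind forecast of 2.0 kcal/mol for the gap by which path 1 would lie below the other, both barriers taken in electronic energy above the separated molecules at ωB97M-V/def2-TZVP//B3LYP-D3(BJ)/def2-SVP in the gas phase, came out 5.8 kcal/mol too large.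

The next question concerns the geometry of the two transition states. By bond order is meant the Wiberg bond order in the IAO basis, at B3LYP-D3(BJ)/def2-SVP. Path 1 shows 2.24 Å for C4-C6 and 2.09 Å for O1-C3 at the transition state of path 1. C4-C6 has made 32% of its change in bond order, and O1-C3 has made 32% of its change in bond order. O1-C3 and C4-C6 are about equally far along at the transition state of path 1. Path 2 shows 2.26 Å for C4-C3 and 1.94 Å for O1-C6 at the transition state of path 2. C4-C3 has made 29% of its change in bond order, and O1-C6 has made 38% of its change in bond order. For the position along the reaction coordinate, the transition state is early in both paths.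

Between the rival paths, the barrier in electronic energy above the separated molecules at ωB97M-V/def2-TZVP//B3LYP-D3(BJ)/def2-SVP in the gas phase of path 2 lies 3.8 kcal/mol below that of path 1, and path 2 is favoured over path 1, of the paths computed. For the two five-membered products, the reaction energy in electronic energy between the separate, relaxed molecules of the two sides at ωB97M-V/def2-TZVP//B3LYP-D3(BJ)/def2-SVP in the gas phase on path 2, -49.2 kcal/mol, is lower than that on path 1, -46.4 kcal/mol. One further comparison concerns the barriers themselves: the barrier in electronic energy above the separated molecules at B3LYP-D3(BJ)/def2-SVP in the gas phase on path 1, 10.4 kcal/mol, is higher than that on path 2, 7.6 kcal/mol.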